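The bonds to be made and broken can be read from the labels of the reaction as drawn: `N#C[C:2]1=[C:10](C#N)[C@H:11]2[CH2:9][CH2:5][C@@H:6]1[CH:3]=[C:7]2c1cccc(Cl)c1>>N#C[c:2]1[c:10](C#N)[cH:11][c:7](-c2cccc(Cl)c2)[cH:3][cH:6]1.[CH2:9]=[CH2:5]`. As drawn, from left to right, this step is a retro-Diels-Alder loss of an alkene from a bicyclooctadiene to an arene.

In the reactant, three two-carbon bridges run between the ring-junction carbons C6 and C11, and each of these two carbons carries one hydrogen. The first bridge is made of C2 and C10, joined by a double bond, with a cyano group on each carbon; C2 is bonded to C6, and C10 to C11. The second bridge is made of C3 and C7, also joined by a double bond. C3 carries a hydrogen and is bonded to C6, while C7 is bonded to C11 and carries a phenyl ring with a chlorine at its meta position. The third bridge is saturated: C5 and C9 are two methylene carbons joined by a single bond, with C5 bonded to C6 and C9 bonded to C11.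

Two bonds break, C11-C9 and C6-C5, and these are the two links that tie the saturated bridge to the rest of the molecule. C5-C9 rises to a double bond, and those two carbons leave as ethene. C11-C10, C11-C7, C2-C6 and C6-C3 gain double-bond character, while C10-C2 and C3-C7 give up their drawn double bonds and become bonds of the new ring. That new benzene ring is built from C2, C10, C11, C7, C3 and C6. Its neighbouring carbons C2 and C10 bear the cyano groups, C7 stands opposite C2 and bears the chlorophenyl ring, and C11, C3 and C6 each bear a hydrogen.

Gas phase, electronic energies, barriers from the reactant at its lowest located minimum; the geometries come from B3LYP-D3(BJ)/def2-SVP. At B3LYP-D3(BJ)/def2-SVP this step's barrier is 30.9 kcal/mol, at ωB97M-V/def2-TZVP 36.7 kcal/mol: a move by +5.8 kcal/mol. That move has a median of +6.8 kcal/mol in its class (78 steps computed alike) and runs from +6.0 kcal/mol to +8.0 kcal/mol in eight of ten: this step lies under the lower end of that span. Add the class's median to a barrier at B3LYP-D3(BJ)/def2-SVP: in eight of ten or more of these steps the sum lay within 1.2 kcal/mol of the barrier at ωB97M-V/def2-TZVP; on a next step of the class allow for as much. This step's own sum, 37.7 kcal/mol, misses its barrier at ωB97M-V/def2-TZVP by 1.0 kcal/mol: within the allowance.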